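`COC(=O)[C:2]1=[C:6](C)[CH2:1][S@@:9](=O)[O:8][CH2:7]1`

Let us start with what we can read off the board. Going around the ring we count six atoms: C2, C6, C1, S9, O8 and C7. C2 and C6 share the ring double bond. C2 carries the ester group and C6 carries a methyl group. Next to C6 sits the methylene C1, bonded to S9. Next to C2 sits the methylene C7, bonded to O8. O8 and S9 are bonded to each other, and S9 carries one further oxygen outside the ring. The step we want to follow is `COC(=O)[C:2]1=[C:6](C)[CH2:1][S@@:9](=O)[O:8][CH2:7]1>>COC(=O)[C:2]([C:6](C)=[CH2:1])=[CH2:7].O=[S:9]=[O:8]`.

The step drawn here, read from left to right, is a retro-hetero-Diels-Alder loss of sulfur dioxide from a sultine to a diene.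

Let us compare the two sides of the drawing. C1-S9 breaks, and C7-O8 breaks. C1-C6 rises to a double bond, and C2-C7 rises to a double bond. C6-C2 drops to a single bond, and O8-S9 gains double-bond character.

What would the structures alone lead us to expect? The forecaster mistakenly thought both breaking bonds weak by nature, long and polarizable; that fits C1-S9, but C7-O8 is fairly short and not very polarizable. It reasoned that the departing sulfur dioxide would be a very stable small molecule. The ester group and the methyl group should stabilize the transition state and the product somewhat. The forecaster reasoned that the ester group would make the diene electron-poor and so lower the barrier further. The forecaster expected these features to bring the barrier down. For the energy of the whole step, the forecaster weighed two lost single bonds against a new pi bond and a strong sulfur-oxygen double bond. It concluded that the fragmentation should end mildly uphill.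

Now we need the height of the climb. Unless something else is named, barriers are counted from the reactant at its lowest located minimum and given in electronic energy, in the gas phase, at ωB97M-V/def2-TZVP//B3LYP-D3(BJ)/def2-SVP. For this saddle point we have a barrier that comes to 20.9 kcal/mol in electronic energy above the reactant at its lowest located minimum at ωB97M-V/def2-TZVP//B3LYP-D3(BJ)/def2-SVP in the gas phase. The blind forecast of 22.0 kcal/mol for the barrier in electronic energy above the reactant at its lowest located minimum at ωB97M-V/def2-TZVP//B3LYP-D3(BJ)/def2-SVP in the gas phase came out 1.1 kcal/mol too high, which counts as a hit.

Let us walk through the kinds of energy, starting from that bare electronic number. Zero-point energy is the vibrational energy a molecule keeps in every mode even at absolute zero. With it included, we write down a barrier that comes to 19.1 kcal/mol in electronic energy with zero-point energy above the reactant at its lowest located minimum at ωB97M-V/def2-TZVP//B3LYP-D3(BJ)/def2-SVP in the gas phase. Next on the board comes enthalpy, with a barrier that comes to 19.2 kcal/mol in enthalpy above the reactant at its lowest located minimum at ωB97M-V/def2-TZVP//B3LYP-D3(BJ)/def2-SVP in the gas phase. Moving on to free energy, we arrive at a barrier that comes to 19.0 kcal/mol in free energy (harmonic, 1 atm) above the reactant at its lowest located minimum at ωB97M-V/def2-TZVP//B3LYP-D3(BJ)/def2-SVP in the gas phase. A change of standard state gives a barrier that comes to 19.0 kcal/mol in free energy (harmonic, 1 M) above the reactant at its lowest located minimum at ωB97M-V/def2-TZVP//B3LYP-D3(BJ)/def2-SVP in the gas phase. Treating the low modes after Grimme, we reach a barrier that comes to 19.1 kcal/mol in free energy (low modes after Grimme, 1 atm) above the reactant at its lowest located minimum at ωB97M-V/def2-TZVP//B3LYP-D3(BJ)/def2-SVP in the gas phase. The same treatment at the other standard state gives a barrier that comes to 19.1 kcal/mol in free energy (low modes after Grimme, 1 M) above the reactant at its lowest located minimum at ωB97M-V/def2-TZVP//B3LYP-D3(BJ)/def2-SVP in the gas phase.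

Now for where the step leads. We find a reaction energy of 5.2 kcal/mol in electronic energy between the minima at the two ends of the path at ωB97M-V/def2-TZVP//B3LYP-D3(BJ)/def2-SVP in the gas phase. We also note a reaction energy of 8.7 kcal/mol in electronic energy between the minima at the two ends of the path at B3LYP-D3(BJ)/def2-SVP in the gas phase. The calculation has a reaction energy of 9.9 kcal/mol in electronic energy between the separate, relaxed molecules of the two sides at ωB97M-V/def2-TZVP//B3LYP-D3(BJ)/def2-SVP in the gas phase. The blind forecast of 6.0 kcal/mol for the reaction energy in electronic energy between the separate, relaxed molecules of the two sides at ωB97M-V/def2-TZVP//B3LYP-D3(BJ)/def2-SVP in the gas phase came out 3.9 kcal/mol too low.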